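In `CCC[C:4]1=[CH:5][CH:11]=[C:8](C)[CH2:12][CH2:1]1.Cl[C:9]#[CH:6]>>CCC[c:4]1[cH:5][cH:11][c:8](C)[cH:12][cH:1]1.Cl[CH:9]=[CH2:6]`, H12-C6 and H1-C9 have to form, and H12-C12 and C1-H1 have to break. As drawn, from left to right, this step is a transfer of two hydrogens from a cyclohexadiene to an alkyne, drawn as one step. Partner A is `CCC[C:4]1=[CH:5][CH:11]=[C:8](C)[CH2:12][CH2:1]1`, which bears C1, C4, C5, H1, C8, C11, C12 and H12, and partner B is `[CH:6]#[C:9]Cl`, which bears C6 and C9.

Before any number, the drawing deserves a close reading. C1 and C12 are neighbours in the six-membered ring of partner A, and each carries two hydrogens as drawn. C1 is joined to C4, which bears the propyl group; C12 is joined to C8, which bears the methyl group. In partner B, C9 bears the chlorine and C6 bears a hydrogen. H1 goes to C9 and H12 goes to C6, and C6-C9 ends as a double bond.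

What has to be known? Do the two hydrogens leave in one event or in separate events? How long are the four bonds at the saddle point, and how far has each come? Does C9, with its chlorine, take its hydrogen on terms different from C6? Which partner gives electrons?

The count of events comes from the path itself: the path runs in one stage. The shape of a path leaves the geometry open. The optimised structure has H12-C6 at 1.59 Å and H1-C9 at 1.50 Å and H12-C12 at 1.23 Å and C1-H1 at 1.24 Å at the transition state. Lengths need a yardstick. The breaking bonds start from H12-C12 measuring 1.10 Å at the reactant end of the path and C1-H1 measuring 1.11 Å. The forming bonds end at H12-C6 measuring 1.09 Å at the product end of the path and H1-C9 measuring 1.09 Å.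

How far a bond has come needs a measure of its own. The bond orders are of Wiberg's kind, in the IAO basis and the charges are IAO charges, at B3LYP-D3(BJ)/def2-SVP. For the two bonds to the alkyne carbons, the bond order of H12-C6 at the transition state, 0.27, and that of H1-C9, 0.30, are about the same. On the ring side, the bond order of H12-C12 at the transition state, 0.65, and that of C1-H1, 0.62, are about the same. Progress is the sharper test: on average the four forming and breaking bonds stand at 31% of their change in bond order at the transition state. Where does that place the saddle point between the two ends? The transition state is early. Do the pairs of bonds keep pace? Along the path H1-C9 and H12-C6 change together, and along the path C1-H1 and H12-C12 change together. The four bonds as a group carry a synchronicity of 0.97 at the transition state.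

Now the electrons. Partner A has given up 0.16 e of charge at the transition state, and partner B has taken up 0.16 e of charge at the transition state. Beside that, the gap from the HOMO of partner B to the LUMO of partner A at B3LYP-D3(BJ)/def2-SVP, 7.0 eV, is larger than the gap from the HOMO of partner A to the LUMO of partner B at B3LYP-D3(BJ)/def2-SVP, 6.4 eV.

Only now comes the cost. What follows is electronic energy at ωB97M-V/def2-TZVP on geometries from B3LYP-D3(BJ)/def2-SVP in the gas phase, with each barrier counted from the complex of the two partners, wherever nothing else is named. How high is the climb from there? The calculation gives a barrier of 35.3 kcal/mol at ωB97M-V/def2-TZVP//B3LYP-D3(BJ)/def2-SVP in the gas phase, in electronic energy, above the complex of the two partners. And where does the step end? It closes with a -56.6 kcal/mol reaction energy at ωB97M-V/def2-TZVP//B3LYP-D3(BJ)/def2-SVP in the gas phase, in electronic energy, between the minima at the two ends of the path.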